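In `COC(=O)[C:1]1=[CH:6][C@H:7]2C[C@@](C)([N+](=O)[O-])[C@@H:2]1[O:3][C:5]2=O>>COC(=O)[C:1]1=[CH:2][C@](C)([N+](=O)[O-])C[CH:7]=[CH:6]1.O=[C:5]=[O:3]`, a methyl ester group stands on C1, which the drawing joins by a double bond to C6, a carbon bearing one hydrogen. C2 bears one hydrogen and O3, and besides C1 its carbon neighbour is a quaternary carbon carrying a methyl group and a nitro group. C7 bears one hydrogen, and its carbon neighbours are C6, C5 and a methylene group, which is bonded to that quaternary carbon. As drawn, from left to right, this step is a retro-Diels-Alder loss of carbon dioxide from the bicyclic adduct of a 2-pyrone and an alkene.

The reactant is a bicyclic lactone with C2 and C7 as its bridgeheads. Three bridges of two atoms each join them: C1 and C6; O3 and C5; and the quaternary carbon with the methylene carbon. Any two of these bridges, with the bridgeheads, make up a six-membered ring. C5 is a carbonyl carbon, bonded to O3 and to a second oxygen by a double bond. Two bonds break in this step: C7-C5 and C2-O3, one at each bridgehead. The lactone bridge departs as carbon dioxide, in which O3-C5 rises to a double bond. In the carbocycle, C1-C2 rises to a double bond, C7-C6 rises to a double bond, and C6-C1 drops to a single bond. What is new in the remaining ring is a conjugated diene, with the ester group on one of its inner carbons; C2 and C7 are now its outer carbons, each bearing one hydrogen.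

In this class one molecule passes through the saddle point; level, geometries and harmonic frequencies: B3LYP-D3(BJ)/def2-SVP; an ideal gas, 298.15 K, 1 atm; barriers count from the reactant at its lowest located minimum. A Gibbs free energy of activation adds to the electronic barrier the changes in zero-point energy, thermal enthalpy and, times minus the temperature, entropy. In free energy the barrier of this step reads 29.6 kcal/mol, in electronic energy 32.6 kcal/mol: they differ by the correction, -3.0 kcal/mol. By itself the entropy term is -0.7 kcal/mol: on one molecule's way to the saddle point, translation and nearly all rotation stay as they were. -3.0 kcal/mol is the median correction over 244 of the class's steps, and -3.5 kcal/mol to -2.6 kcal/mol holds four in five of them; the step told here lies inside that range. A margin of 0.5 kcal/mol around the electronic barrier less 3.0 kcal/mol took in at least four in five of these steps: keep it for a further step. Checked on this step itself: 29.6 kcal/mol from the rule, 29.6 kcal/mol from the calculation, a distance of 0.0 kcal/mol, inside the margin. On the same geometries the more reliable ωB97M-V/def2-TZVP gives this step an electronic barrier of 39.8 kcal/mol.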